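`[CH:7]#[N+:9][NH-:3].CC(=O)N(C)[C:4](C)=[CH2:2]`

Start with the bonds, class. Two new bonds are needed: C7-C2 forms and N3-C4 forms. You can read that off the two molecules, `[CH:7]#[N+:9][NH-:3]` and `CC(=O)N(C)[C:4](C)=[CH2:2]`. In the small partner C7 is drawn with a triple bond to N9, and N9 carries a positive formal charge beside the negative one on N3. In the other partner C4 bears a methyl group and the amide nitrogen, while C2 is a plain methylene end. What else has to give? C7-N9 drops to a double bond and C2-C4 drops to a single bond. The result is `CC(=O)N(C)[C@@:4]1(C)[NH:3][N:9]=[CH:7][CH2:2]1`, in which C4 is bonded to N3, to C2, to its methyl group and to the amide nitrogen.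

What does the saddle point look like? The reacting atoms C7, N9, N3, C4 and C2 form a ring of five atoms there. That saddle point, and the minima on both sides of it, were optimised at B3LYP-D3(BJ)/def2-SVP in the gas phase. Every other level you will hear of today is a single point on those structures.

Now the questions. How high is the barrier at the level of the geometries? What does each of the other levels make of it, and what of the reaction energy?

One convention before any energy: what follows is electronic energy at B3LYP-D3(BJ)/def2-SVP in the gas phase wherever nothing else is named, with each barrier counted from the separated molecules. For this step you get a barrier in electronic energy above the separated molecules at B3LYP-D3(BJ)/def2-SVP in the gas phase that comes to 6.0 kcal/mol. Beside it stands a reaction energy of -62.7 kcal/mol in electronic energy between the separate, relaxed molecules of the two sides at B3LYP-D3(BJ)/def2-SVP in the gas phase.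

Take the other levels by name, one after another. The next level yields a barrier in electronic energy above the separated molecules at PBE0-D3(BJ)/def2-TZVP//B3LYP-D3(BJ)/def2-SVP in the gas phase that comes to 7.6 kcal/mol, and going from B3LYP-D3(BJ)/def2-SVP to PBE0-D3(BJ)/def2-TZVP//B3LYP-D3(BJ)/def2-SVP, in electronic energy in the gas phase, raises the barrier, counted from the separated molecules, by 1.6 kcal/mol. Its value for the whole step is a reaction energy of -66.6 kcal/mol in electronic energy between the separate, relaxed molecules of the two sides at PBE0-D3(BJ)/def2-TZVP//B3LYP-D3(BJ)/def2-SVP in the gas phase.

And the level after that? You find a barrier in electronic energy above the separated molecules at M06-2X/6-311+G(d,p)//B3LYP-D3(BJ)/def2-SVP in the gas phase that comes to 8.6 kcal/mol. Set against the starting level, going from B3LYP-D3(BJ)/def2-SVP to M06-2X/6-311+G(d,p)//B3LYP-D3(BJ)/def2-SVP, in electronic energy in the gas phase, raises the barrier, counted from the separated molecules, by 2.6 kcal/mol. With it comes a reaction energy of -68.3 kcal/mol in electronic energy between the separate, relaxed molecules of the two sides at M06-2X/6-311+G(d,p)//B3LYP-D3(BJ)/def2-SVP in the gas phase.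

Then come two levels that share one name and differ in the basis set. With one basis set the single points give a barrier in electronic energy above the separated molecules at ωB97X-D/6-311+G(d,p)//B3LYP-D3(BJ)/def2-SVP in the gas phase that comes to 10.1 kcal/mol; going from B3LYP-D3(BJ)/def2-SVP to ωB97X-D/6-311+G(d,p)//B3LYP-D3(BJ)/def2-SVP, in electronic energy in the gas phase, raises the barrier, counted from the separated molecules, by 4.1 kcal/mol. With the other basis set they give a barrier in electronic energy above the separated molecules at ωB97X-D/def2-TZVP//B3LYP-D3(BJ)/def2-SVP in the gas phase that comes to 11.9 kcal/mol; going from B3LYP-D3(BJ)/def2-SVP to ωB97X-D/def2-TZVP//B3LYP-D3(BJ)/def2-SVP, in electronic energy in the gas phase, raises the barrier, counted from the separated molecules, by 5.9 kcal/mol.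

What remains? One level, for which the result is a barrier in electronic energy above the separated molecules at ωB97M-V/def2-TZVP//B3LYP-D3(BJ)/def2-SVP in the gas phase that comes to 10.4 kcal/mol. The step as a whole has a reaction energy of -68.4 kcal/mol in electronic energy between the separate, relaxed molecules of the two sides at ωB97M-V/def2-TZVP//B3LYP-D3(BJ)/def2-SVP in the gas phase. As for the shift, going from B3LYP-D3(BJ)/def2-SVP to ωB97M-V/def2-TZVP//B3LYP-D3(BJ)/def2-SVP, in electronic energy in the gas phase, raises the barrier, counted from the separated molecules, by 4.4 kcal/mol.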